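I stand at the reactant end of the path. Two partners, each bonded as drawn. I write the step down: `[CH:4]#[N+:6][CH2-:5].CO[CH:2]=[CH2:9]>>CO[C@@H:2]1[CH:4]=[N:6][CH2:5][CH2:9]1`.

As drawn, from left to right, this step is a 1,3-dipolar cycloaddition of a nitrile ylide to an alkene.

I read the left side now. In `[CH:4]#[N+:6][CH2-:5]`, three heavy atoms run in a chain: C4, N6, C5. N6 sits in the middle and bears the formal plus charge. C4 carries one hydrogen and is triply bonded to N6. C5 is a methylene end with the formal minus charge, singly joined to N6. The two ends of that chain are C4 and C5.

In `[CH2:9]=[CH:2]OC`, C2 and C9 share the double bond. C2 carries one hydrogen and the methoxy group. C9 is a methylene end.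

Now the right side, `CO[C@@H:2]1[CH:4]=[N:6][CH2:5][CH2:9]1`. I walk around the ring: C2, C4, N6, C5, C9, and back to C2. The drawn product holds a five-membered ring. C4 is doubly bonded to N6 there. C2 keeps its hydrogen and its methoxy group, and it is a stereocentre as drawn. C5 and C9 are both methylene groups in the ring.

I compare the two sides. C4-C2 forms. C5-C9 forms. So C4 pairs with C2, and C5 pairs with C9. C2-C9 drops to a single bond. No bond is drawn as breaking. That settles what the drawing tells me.

I fix my yardsticks. The bond orders are of Wiberg's kind, in the IAO basis. The level is B3LYP-D3(BJ)/def2-SVP in the gas phase, the energies are given in electronic energy and a barrier is counted from the complex of the two partners, unless something else is named.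

I look at C4 and C2, then at C5 and C9: at 1% of the stretch of the path in which the bonds change, the electronic energy at B3LYP-D3(BJ)/def2-SVP in the gas phase is 6.9 kcal/mol above the complex of the two partners, with C4-C2 at 2.78 Å (bond order 0.06), C5-C9 at 2.76 Å (0.05).

The path runs in one stage.

How high is the barrier? The climb comes out as a 13.5 kcal/mol barrier at B3LYP-D3(BJ)/def2-SVP in the gas phase, in electronic energy, above the complex of the two partners. Right beside it stands a 14.6 kcal/mol barrier at ωB97M-V/def2-TZVP//B3LYP-D3(BJ)/def2-SVP in the gas phase, in electronic energy, above the complex of the two partners.

Where does the transition state lie? 34% of the stretch of the path in which the bonds change lies before the transition state.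

How far have the bond changes come there? Judged by how far the bond changes have come at the transition state, 27% on average (under 40% early, over 60% late), the transition state is early; the per cent of the stretch says where it lies on the way, which is another measure.

I return to C4 and C2, then to C5 and C9: at 34% of the stretch of the path in which the bonds change, the electronic energy at B3LYP-D3(BJ)/def2-SVP in the gas phase is 13.5 kcal/mol above the complex of the two partners, with C4-C2 at 2.45 Å (bond order 0.25), C5-C9 at 2.36 Å (0.29).

The path goes on beyond the point at 34% of that stretch: the energy there is still 72.7 kcal/mol above the minimum at the product end of the path. The step carries a -59.2 kcal/mol reaction energy at B3LYP-D3(BJ)/def2-SVP in the gas phase, in electronic energy, between the minima at the two ends of the path. This step's reaction energy is better taken from ωB97M-V/def2-TZVP, which on the same geometries gives -67.2 kcal/mol.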